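Start with the drawing: `C[N-:2][N+:3]#[C:5]C(F)(F)F.COC[CH:7]=[CH2:9]>>COC[C@H:7]1[N:2](C)[N:3]=[C:5](C(F)(F)F)[CH2:9]1`. What sits on the reacting atoms of the left-hand partner? N2 carries a methyl group and the formal negative charge, N3 in the middle carries the formal positive charge, and C5 at the other end carries a trifluoromethyl group. N3 has no substituent of its own: it is bonded to N2 and C5 alone, with a triple bond to C5 as drawn. And the right-hand partner? It is a terminal alkene. C9 is a bare methylene end with two hydrogens, and C7 holds one hydrogen and a methoxymethyl group, whose oxygen stands one carbon away from C7.

Now look to the right of the arrow. What has to happen to get there? N2 is joined to C7 and C5 is joined to C9, so a ring closes, and you can walk around it as N2, N3, C5, C9, C7. That ring has five atoms. Which end of the alkene bonds to which end of the chain? The methylene end C9 bonds to the carbon C5, and C7 bonds to the nitrogen N2, so the methoxymethyl group and the methyl group stand on neighbouring ring atoms. The trifluoromethyl group stays on C5, and C9 is now the ring methylene between C5 and C7.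

Which bonds must change? N2-C7 forms and C5-C9 forms, so you count two new bonds. C5-N3 goes from triple to double, and C9-C7 drops to a single bond. N2-N3 is drawn single on both sides of the arrow. The formal charges on N2 and N3 are gone from the product. At the transition state the reacting atoms form a ring of five atoms.

Each number in a solvent rests on single points at the gas-phase geometries, in electronic energy at B3LYP-D3(BJ)/def2-SVP, and is set against the gas phase; the barrier is counted from the complex of the two partners; up to 0.5 kcal/mol counts as about the same. The calculation gives a barrier of 6.9 kcal/mol in the gas phase. For acetonitrile, the conductor-like model raises the barrier by 0.5 kcal/mol; SMD raises it by 0.2 kcal/mol: both count as about the same as in the gas phase. For toluene, the conductor-like model raises the barrier by 0.3 kcal/mol; SMD lowers it by 0.1 kcal/mol: both count as about the same as in the gas phase. Acetonitrile and toluene leave the barrier about where the other does, 0.2 kcal/mol apart, both in the conductor-like model. By charge is meant the IAO charge. The labelled atoms are N2, N3 and C5 of the left-hand partner and C7 and C9 of the right-hand partner, and at them N2-C7 and C5-C9 form, C5-N3 goes from triple to double and C9-C7 drops to a single bond. Signs aside, the labelled atoms bear 0.17 e less charge at the transition state than at the reactant end of the path. Take 100 steps computed alike whose labelled atoms bear over 0.10 e less charge, signs aside, at the transition state: acetonitrile in the conductor-like model lowers the barrier in 31 of them, leaves it about the same in 35 and raises it in 34; this step is among the 35 with about the same barrier; in SMD acetonitrile leaves this step's barrier about the same.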